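In the drawn reaction `C[Si](C)(C)C[C:7]1=[CH:3][O:1][C@@H:9]1C>>C[Si](C)(C)C/[C:7](=[CH:9]\C)[CH:3]=[O:1]`, C7 carries a trimethylsilylmethyl group, C9 carries a methyl group and a hydrogen, C3 carries a hydrogen, and O1 carries no substituent. One methylene separates the silicon from C7, so the silicon stands outside the reacting atoms. The reactant is a four-membered ring of one oxygen and three carbons, with one double bond inside the ring. In it, O1 links C3 and C9, and the ring double bond joins C3 to C7. C9 is the one stereocentre of the reactant: it bears O1, C7, the methyl group and a hydrogen. The product `C/[CH:9]=[C:7](/[CH:3]=[O:1])C[Si](C)(C)C` is an open chain, an unsaturated aldehyde in which O1 stands doubly bonded to C3, C3 is attached to C7, and C7 is doubly bonded to C9. Reading one drawing against the other, O1-C9 breaks, and the ring is gone. O1-C3 rises to a double bond, C7-C9 rises to a double bond, and C3-C7 drops to a single bond. Every bond of the ring thus takes part in the change, and no atom enters or leaves, so reactant and product are isomers. The step is a ring opening that joins these two minima through one saddle point.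

Energies are electronic, at B3LYP-D3(BJ)/def2-SVP; the barrier is counted from the minimum at the reactant end of the path; each number in a solvent rests on single points at the gas-phase geometries and is set against the gas phase; 0.5 kcal/mol or less counts as about the same. The ring opening of this reactant has a barrier of 24.7 kcal/mol in the gas phase. C7 keeps its trimethylsilylmethyl group through the step. In acetonitrile the conductor-like model lowers the barrier by 1.4 kcal/mol and SMD lowers it by 1.1 kcal/mol. C3 keeps its hydrogen, which is the aldehyde hydrogen of the product. In toluene the conductor-like model lowers the barrier by 0.8 kcal/mol and SMD lowers it by 0.5 kcal/mol: the second counts as about the same as in the gas phase. C9 keeps its methyl group and its hydrogen, and as drawn in the product that methyl group stands on the same side of C7-C9 as the trimethylsilylmethyl group. Of the two solvents in the conductor-like model, acetonitrile gives the lower barrier, by 0.6 kcal/mol. With its double bond drawn to C7, C9 is no stereocentre in the product. Charges are IAO charges. The labelled atoms are O1, C3, C7 and C9, the ring atoms of the reactant as drawn, and at them O1-C9 breaks, O1-C3 and C7-C9 rise to double bonds, and C3-C7 drops to a single bond. Signs aside, the labelled atoms bear 0.17 e more charge at the transition state than at the reactant end of the path. In every 100 steps computed alike whose labelled atoms bear over 0.10 e more charge, signs aside, at the transition state, acetonitrile in the conductor-like model lowers the barrier in 64, raises it in 15 and leaves it about the same in 21: this step belongs to the 64 with the lower barrier; in SMD acetonitrile lowers this step's barrier.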